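I start with what the forecaster had in view. It had the two drawn molecules, the list of bonds that change, and the question. It had no energy, no length, no bond order. I put myself in the same seat and read the drawings.

To name the two molecules: partner A is `N#C[C:6]#[N+:5][O-:9]`, which bears N5, C6 and O9, and partner B is `[CH2:8]=[C:4](OC(C)=O)C(=O)OC`, which bears C4 and C8. In partner A, C6 carries a cyano group and is drawn with a triple bond to N5. N5 bears a formal positive charge and O9 a formal negative one. In partner B, C4 is drawn with a double bond to C8. C4 carries an ester group and an acetoxy group. C8 is a plain methylene end.

Now the product, `COC(=O)[C@:4]1(OC(C)=O)[CH2:8][O:9][N:5]=[C:6]1C#N`. C6-C4 forms. O9-C8 forms. That joins both ends of partner A to both carbons of the alkene, so a ring closes. I walk round it: C4, C6, N5, O9, C8. Five atoms. C4 ends up with four non-hydrogen neighbours. C6-N5 drops to a double bond. C4-C8 drops to a single bond.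

What did the forecaster make of this? It reasoned that the ester group would pull density away from C4. The empty orbital of the alkene should then be concentrated on C8. It thought the cyano group would leave partner A short of electrons, and mistakenly inferred from this that the filled orbital at the oxygen end would do the main work, though a shortage of electrons in fact makes that orbital a poorer donor. The forecaster concluded that O9-C8 should be the tighter of the two contacts at the saddle point. C6-C4 was expected to stay the longer one, because it must form at a carbon with two oxygen-bearing groups.

On the barrier, the forecaster argued that two partners both short of electrons should meet a middling electronic climb. It expected a further cost from turning two molecules into one, and a small extra cost from the approach to C4. On position, the forecaster pictured forming bonds that would still be long and partners that would be only mildly bent. It expected a saddle point close to the reactant side.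

Now I go to the calculation, one question at a time. I begin with geometry. The reacting atoms form a ring of five atoms at the saddle point, with the carbonyl group of the methyl ester s-cis to the reacting C4-C8 double bond. I take the carbon-carbon contact. The optimised structure has C6-C4 measuring 2.23 Å at the transition state. On this distance, the forecast of 2.40 Å for C6-C4 is 0.17 Å longer than the calculated value. Next the oxygen end, where I find O9-C8 measuring 2.23 Å. The forecast of 2.20 Å for O9-C8 is 0.03 Å shorter than the calculated value and counts as a hit. For scale, I note the finished ring, which has C6-C4 measuring 1.52 Å at the product end of the path and O9-C8 measuring 1.45 Å.

Is this a true saddle point? The vibrational analysis shows a single imaginary frequency of 422i cm-1.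

How far have the bonds come? I need a convention before I go on: by bond order is meant the Wiberg bond order in the IAO basis, by charge the IAO charge, at B3LYP-D3(BJ)/def2-SVP. With that settled, C6-C4 stands at 28% of its change in bond order at the transition state, and O9-C8 stands at 29% of its change in bond order. As an overall figure, the two forming bonds have made 29% of their change in bond order on average. Where the saddle point lies on the path: the blind forecast that the transition state would be early holds: this is an early transition state.

I look at the partners before I ask for the height. Which of them pays for the bending? In the computed split, the electronic distortion energy of partner B at B3LYP-D3(BJ)/def2-SVP in the gas phase, 5.4 kcal/mol, is smaller than that of partner A, 21.7 kcal/mol. Against that cost stands an electronic interaction energy of -16.6 kcal/mol between the two distorted partners at the transition state at B3LYP-D3(BJ)/def2-SVP in the gas phase. The bookkeeping closes: the 21.7 kcal/mol of electronic energy to distort partner A, the 5.4 kcal/mol of electronic energy to distort partner B and the electronic interaction energy of -16.6 kcal/mol between them add up to the barrier of 10.5 kcal/mol in electronic energy above the separated molecules at B3LYP-D3(BJ)/def2-SVP in the gas phase.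

Now the free energies. The convention comes in here: energies are given in free energy (harmonic, 1 M) at ωB97M-V/def2-TZVP//B3LYP-D3(BJ)/def2-SVP in the gas phase, unless something else is named, and a barrier is counted from the separated molecules. What does the ring closure return overall? The calculation finds a reaction energy in free energy (harmonic, 1 M) between the separate, relaxed molecules of the two sides at ωB97M-V/def2-TZVP//B3LYP-D3(BJ)/def2-SVP in the gas phase that comes to -36.3 kcal/mol. The height is the remaining question. For the climb I get a barrier in free energy (harmonic, 1 M) above the separated molecules at ωB97M-V/def2-TZVP//B3LYP-D3(BJ)/def2-SVP in the gas phase that comes to 22.9 kcal/mol. Set against that number, the blind forecast of 22.0 kcal/mol for the barrier in free energy (harmonic, 1 M) above the separated molecules at ωB97M-V/def2-TZVP//B3LYP-D3(BJ)/def2-SVP in the gas phase lies 0.9 kcal/mol under the calculated value and counts as a hit.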